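In `C[C:10]1=[CH:5][CH:1]=[C:2](c2ccc(Br)cc2)[CH2:7][S:9](=O)(=O)[CH2:3]1>>C[C:10](/[CH:5]=[CH:1]\[C:2](c1ccc(Br)cc1)=[CH2:7])=[CH2:3].O=[S:9]=O` the bonds that have to break are C7-S9 and C3-S9, and the drawing shows no bond forming between atoms that were apart. Those two bonds tie the sulfur, with its two oxygens, into a seven-membered ring that also holds C3, C10, C5, C1, C2 and C7. C2 carries the bromophenyl group and C10 carries a methyl group. The carbon chain rearranges its double bonds: C10-C3, C1-C5 and C7-C2 each rise to a double bond, and C2-C1 and C5-C10 each drop to a single bond. What leaves is sulfur dioxide, `O=S=O`, and what stays is the triene `C=C(C)/C=C\C(=C)c1ccc(Br)cc1`.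

The step drawn here, read from left to right, is a cheletropic loss of sulfur dioxide from a 2,7-dihydrothiepine 1,1-dioxide to a hexa-1,3,5-triene whose middle double bond is cis along the chain.

Anyone planning to make that triene this way has plain questions. How high is the barrier, what is the reaction energy, and how far do those two numbers differ from level to level? The saddle point and the minima on both sides were optimised at B3LYP-D3(BJ)/def2-SVP, and every other level here is a single point on those structures. What follows is electronic energy at B3LYP-D3(BJ)/def2-SVP in the gas phase wherever nothing else is named, with each barrier counted from the reactant at its lowest located minimum. Starting from the optimised structures, the calculation gives a 23.2 kcal/mol barrier in electronic energy above the reactant at its lowest located minimum at B3LYP-D3(BJ)/def2-SVP in the gas phase. Beside it stands a reaction energy of 22.3 kcal/mol in electronic energy between the separate, relaxed molecules of the two sides at B3LYP-D3(BJ)/def2-SVP in the gas phase.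

Now keep those structures and change the level alone. The first stop is B3LYP/6-31G(d). Computed there, the step has a 23.1 kcal/mol barrier in electronic energy above the reactant at its lowest located minimum at B3LYP/6-31G(d)//B3LYP-D3(BJ)/def2-SVP in the gas phase. With it comes a reaction energy of 14.8 kcal/mol in electronic energy between the separate, relaxed molecules of the two sides at B3LYP/6-31G(d)//B3LYP-D3(BJ)/def2-SVP in the gas phase. Set against B3LYP-D3(BJ)/def2-SVP, B3LYP/6-31G(d)//B3LYP-D3(BJ)/def2-SVP moves the barrier, counted from the reactant at its lowest located minimum, by 0.1 kcal/mol, which counts as about the same, both in electronic energy in the gas phase.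

Next comes another functional on that basis set, M06-2X/6-31G(d). The step now carries a 35.0 kcal/mol barrier in electronic energy above the reactant at its lowest located minimum at M06-2X/6-31G(d)//B3LYP-D3(BJ)/def2-SVP in the gas phase. For the two sides the result is a reaction energy of 27.4 kcal/mol in electronic energy between the separate, relaxed molecules of the two sides at M06-2X/6-31G(d)//B3LYP-D3(BJ)/def2-SVP in the gas phase. Set against B3LYP-D3(BJ)/def2-SVP, M06-2X/6-31G(d)//B3LYP-D3(BJ)/def2-SVP raises the barrier, counted from the reactant at its lowest located minimum, by 11.8 kcal/mol, both in electronic energy in the gas phase.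

Then the basis set changes with the functional held, which brings us to M06-2X/def2-TZVP. Here the step has a 37.0 kcal/mol barrier in electronic energy above the reactant at its lowest located minimum at M06-2X/def2-TZVP//B3LYP-D3(BJ)/def2-SVP in the gas phase. Next to it stands a reaction energy of 27.4 kcal/mol in electronic energy between the separate, relaxed molecules of the two sides at M06-2X/def2-TZVP//B3LYP-D3(BJ)/def2-SVP in the gas phase. Set against B3LYP-D3(BJ)/def2-SVP, M06-2X/def2-TZVP//B3LYP-D3(BJ)/def2-SVP raises the barrier, counted from the reactant at its lowest located minimum, by 13.8 kcal/mol, both in electronic energy in the gas phase.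

Finally there is ωB97M-V/def2-TZVP, another functional on that basis set. The calculation ends with a 39.7 kcal/mol barrier in electronic energy above the reactant at its lowest located minimum at ωB97M-V/def2-TZVP//B3LYP-D3(BJ)/def2-SVP in the gas phase. Alongside it comes a reaction energy of 27.3 kcal/mol in electronic energy between the separate, relaxed molecules of the two sides at ωB97M-V/def2-TZVP//B3LYP-D3(BJ)/def2-SVP in the gas phase. Set against B3LYP-D3(BJ)/def2-SVP, ωB97M-V/def2-TZVP//B3LYP-D3(BJ)/def2-SVP raises the barrier, counted from the reactant at its lowest located minimum, by 16.5 kcal/mol, both in electronic energy in the gas phase.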